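Which bonds have to be made and broken when `CO[C@@H:9]1[CH:4]=[C:3](Oc2ccccc2)[C:6]1=O>>CO/[CH:9]=[CH:4]\[C:3](Oc1ccccc1)=[C:6]=O` is read from left to right?

As drawn, from left to right, this step is an electrocyclic ring opening of a cyclobutenone to a vinylketene.

Start with the one bond that has to break, C6-C9: it is lost, and no pair of atoms that stands apart on the left is joined on the right. The other changes lie between atoms that are already neighbours. C4-C9 rises to a double bond, C6-C3 rises to a double bond, and C3-C4 drops to a single bond.

Now the molecules themselves. On the left stands a four-membered carbon ring that holds a ketone and one carbon-carbon double bond. C6 is the carbonyl carbon, with C3 and C9 as its neighbours. C3 carries the phenoxy group, C4 carries one hydrogen, and C9 is a stereocentre bearing the methoxy group and one hydrogen. On the right stands an open chain. C6 is now the central carbon of the ketene, double-bonded to C3 and to its oxygen. C9 is an alkene carbon, and the drawing places its methoxy group cis to C3 across C4-C9.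

All energies are electronic energies in the gas phase; the geometries come from B3LYP-D3(BJ)/def2-SVP and stay the same at both levels; by reaction energy is meant the difference between the reactant and the product, each at its lowest located minimum.

The reaction energy of this step is 2.3 kcal/mol at B3LYP-D3(BJ)/def2-SVP, 1.4 kcal/mol at B3LYP-D3(BJ)/def2-TZVP; the shift is -0.9 kcal/mol.

Among the 919 steps counted for this class, the median shift is -1.8 kcal/mol, with eight of ten between -2.9 kcal/mol and -0.7 kcal/mol; among those counted, this step lies inside that span.

For a further step of this class, the reaction energy at B3LYP-D3(BJ)/def2-TZVP is estimated as the one at B3LYP-D3(BJ)/def2-SVP less 1.8 kcal/mol; 1.1 kcal/mol is the margin (how far that span reaches from its median); it is the shift's spread that the margin measures: how near either level comes to the true value is another matter.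

On this step: 2.3 kcal/mol less 1.8 kcal/mol gives 0.5 kcal/mol; the calculation at B3LYP-D3(BJ)/def2-TZVP has 1.4 kcal/mol; the two values lie 0.9 kcal/mol apart, inside the margin.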